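The forecaster's first thought would go to the ring of four atoms in the reactant. Let us draw the step on the board as it stands: `CC[C@:9]1(c2cccc([N+](=O)[O-])c2)[CH2:3][C:5](=O)[O:4]1>>CC[C:9](c1cccc([N+](=O)[O-])c1)=[CH2:3].O=[C:5]=[O:4]`. The step drawn here, read from left to right, is a loss of carbon dioxide from a beta-lactone ([2+2] cycloreversion to an alkene).

We read the left side slowly. The ring holds C9, C3, C5 and O4 in that sequence, with O4 closing back onto C9. C3 is a methylene, C5 is a carbonyl carbon, and O4 is the ring oxygen. C9 carries an ethyl group and a phenyl ring with a nitro group in the meta position, so C9 has four neighbours and no hydrogen. On the right side we find an alkene with C3 as its methylene end, and beside it carbon dioxide, built from C5, O4 and the carbonyl oxygen. Comparing the two sides, we see that C3-C5 and C9-O4 break. C3-C9 rises to a double bond, and O4-C5 rises to a double bond.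

Let us follow what the forecaster reasoned from these drawings. The forecaster reasoned that the two ring bonds would break in one concerted step. The forecaster expected an asynchronous path through a polar transition state. The forecaster reasoned that C9-O4 would give way the more readily, since a tertiary benzylic C9 would take up positive charge and the departing fragment would carry the negative charge. C3-C5 should elongate only mildly. The aryl group on C9 should lower the barrier by conjugation with that positive charge. The forecaster reasoned that the meta nitro group would work against this by induction. The forecaster judged that this penalty would stay modest, since a group in the meta position could not conjugate directly with the benzylic cation. The ethyl group should add some stabilization at C9. The forecaster argued that forming carbon dioxide would make the step strongly exothermic, and that this would place the transition state early. The forecaster concluded with one figure for the barrier and one length for each breaking bond, and expected an early transition state.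

Let us now turn to the calculation, and begin with the climb. Unless something else is named, an energy here is an enthalpy at ωB97M-V/def2-TZVP on geometries from B3LYP-D3(BJ)/def2-SVP in the gas phase, and a barrier is counted from the reactant at its lowest located minimum. For the ascent to the saddle point, the calculation gives a barrier in enthalpy above the reactant at its lowest located minimum at ωB97M-V/def2-TZVP//B3LYP-D3(BJ)/def2-SVP in the gas phase that comes to 37.7 kcal/mol. The blind forecast of 34.0 kcal/mol for the barrier in enthalpy above the reactant at its lowest located minimum at ωB97M-V/def2-TZVP//B3LYP-D3(BJ)/def2-SVP in the gas phase lies 3.7 kcal/mol under the calculated value. Next to that on the board goes a reaction energy in enthalpy between the separate, relaxed molecules of the two sides at ωB97M-V/def2-TZVP//B3LYP-D3(BJ)/def2-SVP in the gas phase that comes to -8.2 kcal/mol.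

What kind of path leads over that top? The path runs in one stage. The structure at the top has a single imaginary frequency of 728i cm-1. We can ask how that motion divides between the two ring bonds on our list. C3-C5 makes up 69% of the stretching of the two breaking bonds in the imaginary mode, and C9-O4 makes up 31% of the stretching of the two breaking bonds in the imaginary mode.

Now the lengths, and we keep both ends in view for each bond. We take the carbon-carbon bond of the ring to begin with. The path starts from a C3-C5 distance of 1.52 Å at the reactant end of the path and arrives at a C3-C5 distance of 1.74 Å at the transition state. The forecast of 1.90 Å for C3-C5 is 0.16 Å longer than the calculated value.

The carbon-oxygen bond of the ring goes up on the board next. Here the path starts from a C9-O4 distance of 1.48 Å at the reactant end of the path and arrives at a C9-O4 distance of 2.21 Å at the transition state. The forecast of 2.20 Å for C9-O4 is 0.01 Å shorter than the calculated value and counts as a hit.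

Lengths alone leave us wanting a second measure of how far each bond has come. The bond orders are of Wiberg's kind, in the IAO basis and the charges are IAO charges, at B3LYP-D3(BJ)/def2-SVP. At the saddle point we read a bond order of 0.61 for C3-C5 at the transition state and a bond order of 0.16 for C9-O4. The other two ring bonds stand at a bond order of 1.22 for C3-C9 and a bond order of 1.48 for O4-C5. Charges belong on the board too, with -0.38 e on O4 at the reactant end of the path and -0.54 e on O4 at the transition state. Beside them we write 0.23 e on C9 at the reactant end of the path and 0.24 e on C9 at the transition state.

We can now put the progress of the two breaking bonds in words. C3-C5 has covered 35% of the way to its product bond order, and C9-O4 has covered 82% of the way to its product bond order. The two breaking bonds have made 59% of their change in bond order on average. At the transition state, C3-C5 is less advanced than C9-O4.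

That leaves the place of the saddle point along the path. The blind forecast that the transition state would be early does not hold: the transition state is central.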